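`C[B:3](C)[C:1](C)(C)[C:2](C(F)F)=[O:5]`

The bonds to watch are B3-C1 and B3-O5, and you can read both straight off the step as drawn: `C[B:3](C)[C:1](C)(C)[C:2](C(F)F)=[O:5]>>C[B:3](C)[O:5][C:2](C(F)F)=[C:1](C)C`. What do you see on the left? B3 carries two methyl groups and is bonded to C1; C1 carries two methyl groups of its own and is joined to C2; C2 holds the difluoromethyl group and a double bond to O5. And on the right? B3-C1 breaks and B3-O5 forms, so boron now stands on oxygen. C1-C2 rises to a double bond, and C2-O5 drops to a single bond. The fluorine atoms and the methyl groups stay on the atoms that carried them in the drawing.

As drawn, from left to right, this step is a 1,3-shift of boron from carbon to oxygen in an alpha-boryl ketone.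

Where does the calculation come in? The saddle point and the minima on both sides of it were optimised at B3LYP-D3(BJ)/def2-SVP, in gas phase. Every other level in this case is a single point on those structures. So what is open? How high is the barrier for this step? How far does that number differ from one level to the next? And what separates the two ends of the path?

Fix the convention now: here the level is B3LYP-D3(BJ)/def2-SVP in the gas phase, energies are told in electronic energy and a barrier is measured from the reactant at its lowest located minimum, save where something else is named.

Take the shifts ahead of the barriers themselves. Begin with the level whose name differs only in its basis set. Going from B3LYP-D3(BJ)/def2-SVP to B3LYP-D3(BJ)/6-31G(d)//B3LYP-D3(BJ)/def2-SVP, in electronic energy in the gas phase, moves the barrier, counted from the reactant at its lowest located minimum, by 0.2 kcal/mol: the two values count as about the same. Next comes the level whose name differs in both parts. Going from B3LYP-D3(BJ)/def2-SVP to M06-2X/def2-TZVP//B3LYP-D3(BJ)/def2-SVP, in electronic energy in the gas phase, moves the barrier, counted from the reactant at its lowest located minimum, by 0.6 kcal/mol: the two values count as about the same.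

And the barriers, with the levels in that same order? With the saddle point and the minima on both sides kept as optimised at B3LYP-D3(BJ)/def2-SVP, the barrier in electronic energy above the reactant at its lowest located minimum in the gas phase comes to 15.6 kcal/mol at B3LYP-D3(BJ)/def2-SVP, 15.8 kcal/mol at B3LYP-D3(BJ)/6-31G(d) and 15.0 kcal/mol at M06-2X/def2-TZVP.

Now turn to the two ends of the path. What separates the structure on the left from the one on the right? For this pair, the calculation gives a reaction energy of -23.4 kcal/mol between the reactant and the product, each at its lowest located minimum, in electronic energy at B3LYP-D3(BJ)/def2-SVP in the gas phase. The first single point on those minima yields a reaction energy of -22.8 kcal/mol between the reactant and the product, each at its lowest located minimum, in electronic energy at B3LYP-D3(BJ)/6-31G(d)//B3LYP-D3(BJ)/def2-SVP in the gas phase. The second single point yields a reaction energy of -23.9 kcal/mol between the reactant and the product, each at its lowest located minimum, in electronic energy at M06-2X/def2-TZVP//B3LYP-D3(BJ)/def2-SVP in the gas phase.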